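The first reactant, `COc1ccc([C:3]#[N+:2][CH2-:7])cc1`, carries a linear chain of three atoms on a benzene ring: C3 is attached directly to the ring, the ring bears a methoxy group opposite to that attachment, and C3 is drawn with a triple bond to N2, which holds a formal positive charge. N2 is joined in turn to the terminal methylene carbon C7, which holds the formal negative charge. The second reactant, `C[CH:1]=[CH2:5]`, is propene: C1 bears the methyl group and one hydrogen, C5 is the unsubstituted methylene end. In the product `COc1ccc([C:3]2=[N:2][CH2:7][CH2:5][C@@H:1]2C)cc1` a five-membered ring has closed, with the aryl group and the methyl group on neighbouring ring carbons, and the formal charges are gone. Reading the drawings against each other gives the list of changes. C3-C1 forms, joining the aryl-bearing carbon to the methyl-bearing carbon. C7-C5 forms, joining the two methylene ends. C1-C5 drops to a single bond. The drawn triple bond between C3 and N2 becomes a double bond.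

Several things stay open in the drawings. Where do the four reacting carbons stand at the start of the stretch in which the bonds change, and what has the energy reached there? Where on that stretch does the transition state lie, and how high is it? Has either of the new bonds come further than the other at that place? Does the path show any pause between the changes?

Two conventions are needed for the walk along the path: the bond orders are of Wiberg's kind, in the IAO basis and the charges are IAO charges, and what follows is electronic energy at B3LYP-D3(BJ)/def2-SVP in the gas phase wherever nothing else is named, with each barrier counted from the complex of the two partners.

The place to look at the reactant end is the pair of gaps between the chain ends and the alkene carbons. In the calculation, 2% into the stretch of the path in which the bonds change, the electronic energy at B3LYP-D3(BJ)/def2-SVP in the gas phase stands at 5.1 kcal/mol above the complex of the two partners; C3-C1 is 2.77 Å long (bond order 0.06), C7-C5 is 3.00 Å long (0.05).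

The next thing to locate is the top of the profile. On the computed path the transition state comes at 39% of the stretch of the path in which the bonds change, and judged by how far the bond changes have come, the transition state is early. The height of this saddle point comes out as a barrier of 9.3 kcal/mol in electronic energy above the complex of the two partners at B3LYP-D3(BJ)/def2-SVP in the gas phase. A single-point energy on the same geometry yields a barrier of 11.3 kcal/mol in electronic energy above the complex of the two partners at ωB97M-V/def2-TZVP//B3LYP-D3(BJ)/def2-SVP in the gas phase.

How do the two new bonds compare at the saddle point? By their bond orders, C7-C5 and C3-C1 are about equally far along at the transition state. Beyond the top, each bond has a midpoint of its own change: C3-C1 is half changed at 57% of the stretch of the path in which the bonds change, and C7-C5 is half changed at 55% of that stretch. As to a pause, along the path the bonds change in one stage.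

What remains is the product end, where the same two carbon-carbon contacts are the quantities to read, now as ring bonds. There, 97% into the stretch of the path in which the bonds change, the electronic energy at B3LYP-D3(BJ)/def2-SVP in the gas phase stands at 45.7 kcal/mol below the complex of the two partners; C3-C1 is 1.80 Å long (bond order 0.88), C7-C5 is 1.62 Å long (0.96).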